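Question: how high is the barrier of the step `c1ccc([C:3]#[N+:5][S-:9])cc1.c1cc([CH:6]=[CH2:4])cs1>>c1ccc([C:3]2=[N:5][S:9][C@H:6](c3ccsc3)[CH2:4]2)cc1`, and on what does the quoted number depend?

On the left, C3 carries a phenyl group and is bonded to N5, and N5 is bonded to the terminal sulfur S9, which bears the formal negative charge. In the second partner, C6 carries the thiophene ring and C4 is the methylene end of the vinyl group. Two bonds form, C3-C4 and S9-C6. C4-C6 drops to a single bond, and C3-N5, drawn triple on the left, is drawn double on the right. The product holds a five-membered ring.

The step drawn here, read from left to right, is a 1,3-dipolar cycloaddition of a nitrile sulfide to an alkene.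

The forecaster reasoned that the nitrile sulfide was a very reactive, short-lived dipole of high intrinsic energy. It expected that reactivity to make the addition easy. The forecaster reasoned that the dipole would shed its charge-separated character, which should make the step release energy. It expected the partial loss of conjugation between vinyl group and thiophene to reduce that gain. The new carbon-sulfur bond should also be a weak one.

The first task is to fix a convention. Energies are given in electronic energy at ωB97M-V/def2-TZVP//B3LYP-D3(BJ)/def2-SVP in the gas phase and a barrier is counted from the separated molecules, unless something else is named. The calculation finds an 8.9 kcal/mol barrier at ωB97M-V/def2-TZVP//B3LYP-D3(BJ)/def2-SVP in the gas phase, in electronic energy, above the separated molecules. As for the height of the saddle point, the blind forecast of 10.0 kcal/mol for the barrier in electronic energy above the separated molecules at ωB97M-V/def2-TZVP//B3LYP-D3(BJ)/def2-SVP in the gas phase turned out 1.1 kcal/mol too high, which counts as a hit.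

The kind of energy comes next, beginning from that bare electronic value. Zero-point energy brings a 9.6 kcal/mol barrier at ωB97M-V/def2-TZVP//B3LYP-D3(BJ)/def2-SVP in the gas phase, in electronic energy with zero-point energy, above the separated molecules. Enthalpy brings a 9.4 kcal/mol barrier at ωB97M-V/def2-TZVP//B3LYP-D3(BJ)/def2-SVP in the gas phase, in enthalpy, above the separated molecules.

The free energy of activation is the free-energy difference between the saddle point and its starting state at a given temperature and pressure. Its harmonic form comes to a 21.5 kcal/mol barrier at ωB97M-V/def2-TZVP//B3LYP-D3(BJ)/def2-SVP in the gas phase, in free energy (harmonic, 1 atm), above the separated molecules. At B3LYP-D3(BJ)/def2-SVP in the gas phase, free energy (harmonic, 1 atm) in place of electronic energy raises the barrier, counted from the separated molecules, by 12.6 kcal/mol. The treatment of the low modes yields a 22.9 kcal/mol barrier at ωB97M-V/def2-TZVP//B3LYP-D3(BJ)/def2-SVP in the gas phase, in free energy (low modes after Grimme, 1 atm), above the separated molecules. The standard state is the last choice of this kind. It leads to a 19.6 kcal/mol barrier at ωB97M-V/def2-TZVP//B3LYP-D3(BJ)/def2-SVP in the gas phase, in free energy (harmonic, 1 M), above the separated molecules, and to a 21.0 kcal/mol barrier at ωB97M-V/def2-TZVP//B3LYP-D3(BJ)/def2-SVP in the gas phase, in free energy (low modes after Grimme, 1 M), above the separated molecules.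

The remaining question is the starting point of the count. The minimum at the reactant end of the path is the complex of the two partners, and it offers a second zero. From there the calculation yields an 18.3 kcal/mol barrier at ωB97M-V/def2-TZVP//B3LYP-D3(BJ)/def2-SVP in the gas phase, in electronic energy, above the complex of the two partners. The same zero goes with a 19.0 kcal/mol barrier at ωB97M-V/def2-TZVP//B3LYP-D3(BJ)/def2-SVP in the gas phase, in free energy (harmonic, 1 atm), above the complex of the two partners, and with an 18.8 kcal/mol barrier at ωB97M-V/def2-TZVP//B3LYP-D3(BJ)/def2-SVP in the gas phase, in free energy (low modes after Grimme, 1 atm), above the complex of the two partners. A comparison of the two zeros is available at the geometry level. Counted from the complex of the two partners the barrier in electronic energy at B3LYP-D3(BJ)/def2-SVP in the gas phase is 11.5 kcal/mol higher than counted from the separated molecules. Keep basis-set superposition in mind: with a double-zeta basis, partners that sit close use each other's basis functions, so the complex and the saddle point both come out a few kcal/mol too low relative to the separated molecules.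

What remains is where the step leads. The path ends with a reaction energy of -41.0 kcal/mol at ωB97M-V/def2-TZVP//B3LYP-D3(BJ)/def2-SVP in the gas phase, in electronic energy, between the minima at the two ends of the path. The geometry level has a reaction energy of -30.7 kcal/mol at B3LYP-D3(BJ)/def2-SVP in the gas phase, in electronic energy, between the minima at the two ends of the path. The step also has a reaction energy of -50.4 kcal/mol at ωB97M-V/def2-TZVP//B3LYP-D3(BJ)/def2-SVP in the gas phase, in electronic energy, between the separate, relaxed molecules of the two sides. The blind forecast of -42.0 kcal/mol for the reaction energy in electronic energy between the separate, relaxed molecules of the two sides at ωB97M-V/def2-TZVP//B3LYP-D3(BJ)/def2-SVP in the gas phase turned out 8.4 kcal/mol too high.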